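`N#CC[N:4]=[N+:8]=[N-:5].COB(OC)[CH:1]=[CH2:7]`

How high is the barrier when this azide adds across the carbon-carbon double bond of the boron compound, and what does the step do to its atoms?

The bonds to make are N4-C7 and N5-C1, in the reaction `N#CC[N:4]=[N+:8]=[N-:5].COB(OC)[CH:1]=[CH2:7]>>COB(OC)[C@H:1]1[N:5]=[N:8][N:4](CC#N)[CH2:7]1`. Take the two partners one at a time. In `N#CC[N:4]=[N+:8]=[N-:5]` the chain of three nitrogens runs N4, N8, N5: N4 carries the cyanomethyl group, N8 stands in the middle with a formal plus charge, and N5 is the terminal nitrogen with a formal minus charge. In `[CH2:7]=[CH:1]B(OC)OC` the double bond runs between C1, which carries boron with its two methoxy groups, and C7, the methylene end.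

Now join the ends. N4, the substituted nitrogen, bonds to the methylene end C7, and the terminal nitrogen N5 bonds to C1, the carbon with boron. No bond is lost outright in this reaction. N4-N8 drops to a single bond, and C7-C1 drops to a single bond. N8-N5 is drawn double on both sides of the arrow.

The product `COB(OC)[C@@H:1]1[CH2:7][N:4](CC#N)[N:8]=[N:5]1` then holds a ring that runs C1, N5, N8, N4, C7 and back to C1, and it is drawn with no formal charges. The boron group stays on C1, and the cyanomethyl group stays on N4 with its cyano group untouched. Count the neighbours of each atom as a check: C1 and C7 each pass from three neighbours to four, N4 from two to three, N5 from one to two, and N8 keeps its two. Boron keeps its three: C1 and two oxygens. As drawn, C1 ends with four different neighbours: hydrogen, boron, N5 and C7.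

Both new bonds belong to the same step, and at its saddle point the reacting atoms form a ring of five atoms: C1, C7, N4, N8 and N5. The height of the barrier is a question about that one structure.

Energies are electronic, at B3LYP-D3(BJ)/def2-SVP; the barrier is counted from the complex of the two partners; each number in a solvent rests on single points at the gas-phase geometries and is set against the gas phase; 0.5 kcal/mol or less counts as about the same. The calculation gives this cycloaddition a barrier of 16.5 kcal/mol in the gas phase. The conductor-like model lowers the barrier by 0.7 kcal/mol in acetonitrile and lowers it by 0.3 kcal/mol in toluene: the second counts as about the same as in the gas phase. SMD lowers the barrier by 1.2 kcal/mol in acetonitrile and lowers it by 1.1 kcal/mol in toluene. For toluene SMD leaves the barrier 0.8 kcal/mol below the conductor-like model's, the larger of the two gaps between the models. The charges are IAO charges. The labelled atoms are the azide nitrogens N4, N8 and N5 and the alkene carbons C1 and C7; at them N4-C7 and N5-C1 form, N4-N8 and C7-C1 drop to single bonds, and N8-N5 is drawn double at both ends of the reaction. The labelled atoms bear 0.27 e less charge, whatever its sign, at the transition state than at the reactant end of the path. Of every 100 steps computed alike whose labelled atoms bear over 0.10 e less charge, signs aside, at the transition state, acetonitrile in the conductor-like model lowers the barrier in 31, leaves it about the same in 36 and raises it in 33: this step is one of the 31 with the lower barrier; in SMD acetonitrile lowers this step's barrier.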